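The forecaster looked at `FC(F)[CH2:7][OH:3].c1coc(C[CH:9]=[O:1])c1>>FC(F)[CH:7]=[O:3].c1coc(C[CH2:9][OH:1])c1` and thought of one cyclic event in which two hydrogens would shift. As drawn, from left to right, this step is an uncatalysed transfer of two hydrogens from an alcohol to a carbonyl group. Partner A is `[OH:3][CH2:7]C(F)F`, which bears H3, O3, H7 and C7, and partner B is `[O:1]=[CH:9]Cc1ccco1`, which bears O1 and C9.

The drawn structures fix the bookkeeping. In partner A, C7 carries the hydroxyl group made of O3 and H3, the hydrogen H7, a further hydrogen and a difluoromethyl group. In partner B, C9 is the aldehyde carbon, doubly bonded to O1 and joined through a methylene group to the furan ring. Two bonds form, H7-C9 and H3-O1, and two break, H7-C7 and O3-H3. Along the way C7-O3 rises to a double bond and C9-O1 drops to a single bond. The carbon that bore the hydroxyl group on one side thus becomes an aldehyde carbon, and the aldehyde carbon on the other side becomes a carbon bearing a hydroxyl group.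

The forecaster reasoned that H7 would have to leave C7 like a hydride and enter an antibonding carbonyl orbital along a long, partly broken path. It noted that no metal or base would be there to mediate this. The forecaster judged that a cyclic double shift between neutral closed-shell molecules would be costly. The forecaster argued that the difluoromethyl group would pull electron density from C7 and make the departure of the hydride harder. It also reasoned that this group would raise the energy of the carbonyl forming at C7. The furylmethyl group was thought to be mildly donating. The forecaster concluded that the aldehyde being reduced would be the better carbonyl and the aldehyde being formed the worse one. The step should therefore be uphill, and the transition state should therefore resemble the products. The forecaster expected a costly barrier and a late position along the path. It expected H7-C9 to be fairly advanced and H3-O1 to be nearly formed.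

The calculation can now be taken one quantity at a time. Here the level is ωB97M-V/def2-TZVP//B3LYP-D3(BJ)/def2-SVP in the gas phase, energies are told in electronic energy and a barrier is measured from the separated molecules, save where something else is named. For the overall change, the calculation assigns a reaction energy of 6.0 kcal/mol at ωB97M-V/def2-TZVP//B3LYP-D3(BJ)/def2-SVP in the gas phase, in electronic energy, between the separate, relaxed molecules of the two sides. The climb to the saddle point is the next question. With the saddle point and the minima on both sides kept as optimised at B3LYP-D3(BJ)/def2-SVP, the barrier in electronic energy above the separated molecules in the gas phase comes to 22.3 kcal/mol at B3LYP-D3(BJ)/def2-SVP, 30.2 kcal/mol at B3LYP/6-31G(d), 27.1 kcal/mol at B3LYP-D3(BJ)/def2-TZVP, 24.0 kcal/mol at PBE0-D3(BJ)/def2-TZVP and 30.9 kcal/mol at ωB97M-V/def2-TZVP. The blind forecast of 38.0 kcal/mol for the barrier in electronic energy above the separated molecules at ωB97M-V/def2-TZVP//B3LYP-D3(BJ)/def2-SVP in the gas phase lies 7.1 kcal/mol over the calculated value.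

Continuum models of two solvents offer a further look at that climb. At B3LYP-D3(BJ)/def2-SVP, in electronic energy, the SMD (solvation model based on density) continuum model of acetonitrile in place of the gas phase raises the barrier, counted from the separated molecules, by 1.8 kcal/mol. At B3LYP-D3(BJ)/def2-SVP, in electronic energy, the SMD (solvation model based on density) continuum model of toluene in place of the gas phase moves the barrier, counted from the separated molecules, by 0.9 kcal/mol: the two values count as about the same.

The frontier orbitals describe the two molecules before they meet, each with a filled level and an empty one. Partner A has the HOMO of partner A at -7.9 eV at B3LYP-D3(BJ)/def2-SVP and the LUMO of partner A at 0.9 eV at B3LYP-D3(BJ)/def2-SVP. Partner B has the HOMO of partner B at -6.4 eV at B3LYP-D3(BJ)/def2-SVP and the LUMO of partner B at -0.9 eV at B3LYP-D3(BJ)/def2-SVP. The gap from the HOMO of partner B to the LUMO of partner A at B3LYP-D3(BJ)/def2-SVP, 7.3 eV, is larger than the gap from the HOMO of partner A to the LUMO of partner B at B3LYP-D3(BJ)/def2-SVP, 7.0 eV.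

The geometry of the path comes next. Along the path the bonds change in one stage. The product end supplies the reference for the new carbon-hydrogen bond, an H7-C9 distance of 1.11 Å at the product end of the path, and the saddle region of the same path has an H7-C9 distance of 1.34 Å at the transition state. The forecast of 1.40 Å for H7-C9 is 0.06 Å longer than the calculated value and counts as a hit. The new oxygen-hydrogen bond ends at an H3-O1 distance of 0.97 Å at the product end of the path, and its stretched form in the saddle region is an H3-O1 distance of 1.16 Å at the transition state. The forecast of 1.18 Å for H3-O1 is 0.02 Å longer than the calculated value and counts as a hit. The bonds that break begin in partner A with an H7-C7 distance of 1.11 Å at the reactant end of the path and an O3-H3 distance of 0.97 Å. In the saddle region they appear as an H7-C7 distance of 1.33 Å at the transition state and an O3-H3 distance of 1.23 Å.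

Electron counts complete the description of the saddle point. Charges are IAO charges and bond orders are Wiberg bond orders in the IAO basis, at B3LYP-D3(BJ)/def2-SVP. The bond order of H7-C9 at the transition state, 0.45, and that of H3-O1, 0.48, are about the same. The bond order of H7-C7 at the transition state, 0.47, is larger than that of O3-H3, 0.40. The two carbon-oxygen bonds appear as C7-O3 with a bond order of 1.34 at the transition state and C9-O1 with a bond order of 1.31. Charge passes between the molecules: partner A has given up 0.17 e of charge at the transition state, and partner B has taken up 0.17 e of charge at the transition state. The carbonyl carbon of partner B enters as C9 with a charge of 0.28 e at the reactant end of the path and arrives as C9 with a charge of 0.15 e at the transition state. Its oxygen enters as O1 with a charge of -0.36 e at the reactant end of the path and arrives as O1 with a charge of -0.46 e at the transition state.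

The remaining question is the position of the saddle point along the path. The four forming and breaking bonds have made 52% of their change in bond order on average. H7-C9 has made 48% of its change in bond order, and H3-O1 has made 54% of its change in bond order. The four bonds share a synchronicity of 0.97 at the transition state. The blind forecast that the transition state would be late does not hold: this is a central transition state.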